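You are looking at two molecules, and the forecaster thought at once about their ends. Here is the drawing, with labels on the reacting atoms: `COc1cccc([N:7]=[N+:1]=[N-:6])c1.N#C[C:8](C#N)=[CH2:9]>>COc1cccc([N:7]2[N:1]=[N:6][C:8](C#N)(C#N)[CH2:9]2)c1`. As drawn, from left to right, this step is a 1,3-dipolar cycloaddition of an azide to an alkene. Partner A is `COc1cccc([N:7]=[N+:1]=[N-:6])c1`, which bears N1, N6 and N7, and partner B is `[CH2:9]=[C:8](C#N)C#N`, which bears C8 and C9.

Read the drawing with me. N7 carries the aryl ring, N6 is the free end of the azide, and N1 stands between them. C9 is the methylene end of the alkene, and C8 carries both cyano groups. Two bonds form, N7-C9 and N6-C8. The product holds a five-membered ring.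

Now reason with the forecaster. What should two cyano groups on one alkene carbon do? The forecaster reasoned that they would withdraw strongly, and that the methoxy group on the ring would raise the filled orbital of the azide. It expected these two groups to bring the barrier down. And which new bond should be the shorter one at the saddle point? The forecaster reasoned that C9 should carry the larger coefficient of the empty orbital. It expected N7-C9 to be noticeably shorter than N6-C8 at that point. The forecaster expected both forming bonds to be long there. The forecaster inferred from this that the transition state should be early.

So what does the optimised saddle point look like? The calculation finds a single imaginary frequency of 451i cm-1, and the path has a single stage. Take the methylene end of the alkene. The optimised structure has N7-C9 measuring 1.91 Å at the transition state, and the forecast of 2.10 Å for N7-C9 proved 0.19 Å too long. At the other end of the azide you find N6-C8 measuring 2.39 Å. The forecast of 2.45 Å for N6-C8 proved 0.06 Å too long, which counts as a hit. How far do these two bonds have to travel? Compare N7-C9 measuring 1.46 Å at the product end of the path and N6-C8 measuring 1.54 Å.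

Lengths are one measure, and bond orders are another. By bond order is meant the Wiberg bond order in the IAO basis, by charge the IAO charge, at B3LYP-D3(BJ)/def2-SVP. The new bonds show a bond order of 0.47 for N7-C9 at the transition state and a bond order of 0.24 for N6-C8. The old framework shows a bond order of 1.37 for C9-C8 and a bond order of 2.21 for N1-N6. In terms of progress, N7-C9 has made 49% of its change in bond order, and N6-C8 has made 26% of its change in bond order. On average the two forming bonds stand at 37% of their change in bond order. On the position of the saddle point along the path, the blind forecast that the transition state would be early holds: the saddle point is early.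

Where does the charge go at this point? Partner A has given up 0.16 e of charge at the transition state, and partner B has taken up 0.16 e of charge at the transition state.

Now for the energies. Unless the sentence names something else, read every energy as electronic energy at PBE0-D3(BJ)/def2-TZVP on geometries from B3LYP-D3(BJ)/def2-SVP in the gas phase and every barrier as measured from the separated molecules. Which pair of frontier orbitals lies closer? The gap from the HOMO of partner A to the LUMO of partner B at B3LYP-D3(BJ)/def2-SVP, 3.1 eV, is smaller than the gap from the HOMO of partner B to the LUMO of partner A at B3LYP-D3(BJ)/def2-SVP, 7.6 eV. Over the whole step, the calculation gives a reaction energy that comes to -21.0 kcal/mol between the separate, relaxed molecules of the two sides, in electronic energy at PBE0-D3(BJ)/def2-TZVP//B3LYP-D3(BJ)/def2-SVP in the gas phase. What does it cost to bend the two partners into shape? The electronic distortion energy of partner B at B3LYP-D3(BJ)/def2-SVP in the gas phase, 8.9 kcal/mol, is smaller than that of partner A, 16.6 kcal/mol. The 16.6 kcal/mol of electronic energy to distort partner A, the 8.9 kcal/mol of electronic energy to distort partner B and the electronic interaction energy of -15.2 kcal/mol between them add up to the barrier of 10.3 kcal/mol in electronic energy above the separated molecules at B3LYP-D3(BJ)/def2-SVP in the gas phase.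

And how high is the barrier across the functionals you have at hand? Keeping the structures of the saddle point and of the minima on both sides as B3LYP-D3(BJ)/def2-SVP gave them, the barrier in electronic energy above the separated molecules in the gas phase is 10.3 kcal/mol at B3LYP-D3(BJ)/def2-SVP, 13.0 kcal/mol at M06-2X/6-31G(d), 17.0 kcal/mol at M06-2X/def2-TZVP, 16.7 kcal/mol at ωB97X-D/def2-TZVP and 12.1 kcal/mol at PBE0-D3(BJ)/def2-TZVP. The blind forecast of 13.0 kcal/mol for the barrier in electronic energy above the separated molecules at PBE0-D3(BJ)/def2-TZVP//B3LYP-D3(BJ)/def2-SVP in the gas phase proved 0.9 kcal/mol too high, which counts as a hit.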